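Step to keep on file, read straight off the drawing: `C[C:6](=[CH2:9])[CH-:2][N+:7](c1cccc([N+](=O)[O-])c1)=[CH2:5]>>C[C:6]1=[CH:2][N:7](c2cccc([N+](=O)[O-])c2)[CH2:5][CH2:9]1`. The step drawn here, read from left to right, is a 1,5-electrocyclisation of a C-vinyl azomethine ylide. Groups at the reacting atoms, then. The left side is one open-chain molecule, and its reacting part is a chain of five atoms, C9, C6, C2, N7, C5, with a methylene end at each terminus. C5 is double-bonded to N7, and C9 is double-bonded to C6. N7 bears the formal plus charge and an aryl group, a phenyl ring with a nitro group meta to the nitrogen. C2 bears the formal minus charge and one hydrogen. C6 bears a methyl group. The right side is also one molecule, with a five-membered ring holding one nitrogen and one carbon-carbon double bond. Its ring nitrogen bears the nitro-substituted aryl group, and the methyl group stands on a ring carbon of the double bond. Now the bonds, going by the labels. C5-C9 forms: this new bond joins the two methylene ends and closes the ring. Reading round, the ring is N7, C5, C9, C6, C2. C2-C6 rises to a double bond. N7-C5 drops to a single bond. C6-C9 drops to a single bond as well. No bond breaks as drawn. The formal charges at N7 and C2 are gone on the right side: N7 is a neutral nitrogen with three single bonds, and C2 is a neutral carbon. Both reaction energies are taken between the reactant and the product, each at its lowest located minimum, the reactant side's energy being taken off the product side's; energies, geometries and harmonic frequencies alike come from B3LYP-D3(BJ)/def2-SVP, gas phase; the class is one in which one molecule becomes another. This step's reaction energy is -48.6 kcal/mol in electronic energy and -46.4 kcal/mol with zero-point energy: a correction of +2.2 kcal/mol. The correction is a change in zero-point energy, the energy that every vibration keeps even at absolute zero: no molecule is gained or lost here, so the correction reflects stiffer or softer vibrations, not more or fewer of them. Over 14,077 computed steps of every class in which one molecule becomes another (up to 26 non-hydrogen atoms), the correction has a median of 0.0 kcal/mol, and four in five lie between -0.9 kcal/mol and +1.8 kcal/mol; for a step whose class is not counted, that gives: the electronic reaction energy as it stands, margin 1.8 kcal/mol. In this one class 124 steps are counted: median correction +2.1 kcal/mol, four fifths of them between +1.8 kcal/mol and +2.5 kcal/mol; this step's own correction lies inside that range. To estimate the reaction energy with zero-point energy of a further step of this class, add 2.1 kcal/mol to its electronic reaction energy and allow 0.4 kcal/mol, as far as that range reaches from the median; such a margin covers the correction alone and says nothing of how accurate either reaction energy is. Here the rule by the count of molecules leaves -48.6 kcal/mol as it stands, and the calculation gives -46.4 kcal/mol: a gap of 2.2 kcal/mol, outside that rule's margin of 1.8 kcal/mol. The class's rule yields -48.6 kcal/mol plus 2.1 kcal/mol, that is -46.5 kcal/mol, and leaves 0.1 kcal/mol to the computed -46.4 kcal/mol: inside the class's margin of 0.4 kcal/mol; on this step the class's rule is the closer of the two.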